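Let us start with what is on the board. The azide `Fc1ccc([N:3]=[N+:8]=[N-:4])cc1` is a chain of three nitrogens, N3, N8 and N4. The fluorophenyl group sits on N3, N4 at the far end bears nothing, and N8 in the middle carries the formal plus charge. The alkene `C[C:9](CC#N)=[CH2:6]` has two different ends. C9 carries a methyl group and a cyanomethyl group, with the cyano group one carbon away from C9, and C6 is a bare methylene end.

Now we pair the ends, and there are two ways to do it. One way, drawn as `Fc1ccc([N:3]=[N+:8]=[N-:4])cc1.C[C:9](CC#N)=[CH2:6]>>C[C@@:9]1(CC#N)[N:3](c2ccc(F)cc2)[N:8]=[N:4][CH2:6]1`, goes by the name substituted carbon at substituted nitrogen: N3-C9 forms and N4-C6 forms, and the ring closes as `C[C@]1(CC#N)CN=NN1c1ccc(F)cc1`. The other way, drawn as `Fc1ccc([N:3]=[N+:8]=[N-:4])cc1.C[C:9](CC#N)=[CH2:6]>>C[C@:9]1(CC#N)[N:4]=[N:8][N:3](c2ccc(F)cc2)[CH2:6]1`, goes by the name substituted carbon at terminal nitrogen: N3-C6 forms and N4-C9 forms, and the ring closes as `C[C@@:9]1(CC#N)[CH2:6][N:3](c2ccc(F)cc2)[N:8]=[N:4]1`. Both pairings make two new bonds and both rings have five atoms. In each of them C9-C6 drops to a single bond, and so does N3-N8. The two rings differ in which nitrogen stands next to C9: the nitrogen with the aryl group in one, the bare nitrogen in the other.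

What would someone looking only at these drawings say? The forecaster reasoned that the filled orbital of the alkene would meet the empty orbital of the azide. It reasoned that the empty orbital would sit mainly on N4. The forecaster thought that the filled orbital would sit mainly on C6. First contact should then come between N4 and C6, and the ring should close with C9 meeting N3. The forecaster argued that partial positive character at C9 would be stabilised by the methyl group. It judged that the cyano group should damp this preference but would leave its direction alone. The forecaster expected a real cost from setting C9 beside the nitrogen with the aryl ring, and it judged that the electronic term would still outweigh that cost. The forecaster expected that the substituted carbon at substituted nitrogen path would have the lower barrier.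

For the energies, unless something else is named, an energy here is an electronic energy at ωB97M-V/def2-TZVP on geometries from B3LYP-D3(BJ)/def2-SVP in the gas phase and a barrier is counted from the separated molecules. The blind forecast that the substituted carbon at substituted nitrogen path would have the lower barrier does not hold: the barrier in electronic energy above the separated molecules at ωB97M-V/def2-TZVP//B3LYP-D3(BJ)/def2-SVP in the gas phase on the substituted carbon at substituted nitrogen path, 18.7 kcal/mol, and that on the substituted carbon at terminal nitrogen path, 18.9 kcal/mol, are about the same.

Let us walk to each saddle point in turn and look at the two new bonds. N3-C9 at the transition state of the substituted carbon at substituted nitrogen path, 2.21 Å, is longer than N4-C6, 2.06 Å. N3-C6 at the transition state of the substituted carbon at terminal nitrogen path, 2.14 Å, and N4-C9, 2.14 Å, are about the same. In both structures the reacting atoms form a ring of five atoms. We need one convention on the board here: the bond orders are of Wiberg's kind, in the IAO basis and the charges are IAO charges, at B3LYP-D3(BJ)/def2-SVP. And where on the path do these structures stand? The transition state is early in both paths.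

Where does that leave the two paths? The barrier in electronic energy above the separated molecules at ωB97M-V/def2-TZVP//B3LYP-D3(BJ)/def2-SVP in the gas phase of the substituted carbon at terminal nitrogen path and that of the substituted carbon at substituted nitrogen path lie 0.2 kcal/mol apart, which counts as about the same. The substituted carbon at substituted nitrogen path and the substituted carbon at terminal nitrogen path lie too close to name a winner.

So where do the two saddle points differ? Let us take the nitrogen ends of the azide, one atom at a time. The charge on N3 at the transition state of the substituted carbon at substituted nitrogen path, -0.21 e, is more negative than that at the transition state of the substituted carbon at terminal nitrogen path, -0.17 e. The charge on N4 at the transition state of the substituted carbon at terminal nitrogen path, -0.18 e, is more negative than that at the transition state of the substituted carbon at substituted nitrogen path, -0.13 e. Now the alkene ends, with C9 and then C6 on each side of the fork. The calculation has a charge of 0.07 e on C9 at the transition state of the substituted carbon at substituted nitrogen path and a charge of -0.29 e on C6. Across the fork we read a charge of 0.02 e on C9 at the transition state of the substituted carbon at terminal nitrogen path and a charge of -0.26 e on C6.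

We can also go to the far end of each path, where the two finished rings stand. The reaction energy in electronic energy between the separate, relaxed molecules of the two sides at ωB97M-V/def2-TZVP//B3LYP-D3(BJ)/def2-SVP in the gas phase on the substituted carbon at substituted nitrogen path, -28.5 kcal/mol, is higher than that on the substituted carbon at terminal nitrogen path, -31.9 kcal/mol.

Then we turn to the method that gave the geometries: the barrier in electronic energy above the separated molecules at B3LYP-D3(BJ)/def2-SVP in the gas phase on the substituted carbon at substituted nitrogen path, 12.2 kcal/mol, and that on the substituted carbon at terminal nitrogen path, 12.7 kcal/mol, are about the same.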